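`COC(=O)C[N+:6](=[CH2:2])[O-:8].FC(F)(F)[CH:7]=[CH2:9]>>COC(=O)C[N:6]1[CH2:2][CH2:9][C@H:7](C(F)(F)F)[O:8]1`

`c1ccc([N+:6](=[CH2:2])[O-:8])cc1.FC(F)(F)[CH:7]=[CH2:9]>>FC(F)(F)[C@@H:7]1[O:8][N:6](c2ccccc2)[CH2:2][CH2:9]1`

The two reactions drawn here belong to one class: read from left to right, each is a 1,3-dipolar cycloaddition of a nitrone to an alkene.

Common to both reactions are the alkene and the reacting core of the nitrone. The alkene is the same molecule in each case: C7 and C9 are joined by a double bond, C9 is a terminal methylene carbon, and C7 carries a hydrogen and a trifluoromethyl group. The nitrone core is the chain C2-N6-O8, with C2 a methylene carbon doubly bonded to N6, a formal positive charge on N6 and a formal negative charge on O8. Two bonds form: C2-C9 joins the methylene end of the nitrone to the methylene end of the alkene, and O8-C7 joins the oxygen to the carbon bearing the trifluoromethyl group. No bond is drawn as breaking. C2-N6 drops to a single bond, and C9-C7 drops to a single bond. The one group that is changed stands directly on N6, the middle atom of the chain. N6 forms no new bond, while both of its neighbours, C2 and O8, do. In the (methoxycarbonyl)methyl member, N6 carries a methylene carbon bonded to the carbonyl carbon of a methyl ester; in the phenyl member, N6 carries a benzene ring through one of its carbons. Each product is a neutral saturated ring of five atoms, N6, C2, C9, C7 and O8 in sequence, with N6 bonded to O8, the trifluoromethyl group on C7 and the changed group on N6.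

Two barriers that lie 1.0 kcal/mol or less apart count as too close to call; electronic energy and the gas phase apply to every barrier here; both members' barriers are counted from the separated molecules; no structure is optimised anew for either level: the geometries are those of B3LYP-D3(BJ)/def2-SVP.

For the (methoxycarbonyl)methyl member the barrier at M06-2X/def2-TZVP is 8.8 kcal/mol, for the phenyl member it is 6.7 kcal/mol, a gap of 2.1 kcal/mol with the phenyl member as the lower.

At ωB97M-V/def2-TZVP the barrier is 8.5 kcal/mol for the (methoxycarbonyl)methyl member and 6.4 kcal/mol for the phenyl member, a gap of 2.1 kcal/mol with the phenyl member as the lower.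

From M06-2X/def2-TZVP to ωB97M-V/def2-TZVP the (methoxycarbonyl)methyl member's barrier moves by -0.3 kcal/mol and the phenyl member's by -0.3 kcal/mol: taken as the phenyl member's barrier less the (methoxycarbonyl)methyl member's, the gap is -2.1 kcal/mol before the change and after, the same to the tenth.

Over 519 counted pairs, made of 625 reactions of this class, barriers move by 0.8 kcal/mol in the median, gaps by 0.2 kcal/mol, each taken without its sign; in eight of ten pairs the gap moves by 0.5 kcal/mol at most; 372 of the pairs have a gap that is called at M06-2X/def2-TZVP: at ωB97M-V/def2-TZVP the order is kept in 358 of these, turned round in none and too close to call in 14; this pair is among those counted.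

As for a further pair of this class, carry the gap over from M06-2X/def2-TZVP to ωB97M-V/def2-TZVP unchanged and allow 0.5 kcal/mol, which covers eight cases of ten; a barrier by itself moves by 0.8 kcal/mol in the median, at least twice as far as a gap (0.2 kcal/mol); none of these numbers says how accurate either level is.

This pair's own move of the gap, 0.0 kcal/mol, lies within the 0.5 kcal/mol that covers eight cases of ten; the order of the two holds, with the phenyl member the lower at M06-2X/def2-TZVP as at ωB97M-V/def2-TZVP.

How often such an estimate holds was counted on some computed cases of the class; for further cases it may hold less often.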